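`CC(C)[CH:7]=[O:6].C[C:9](O)([OH:1])[CH3:8]`

Read as drawn, the aldehyde carbon C7 bears a hydrogen and an isopropyl group and is double-bonded to O6, while the diol carbon C9 bears two methyl groups, C8 being one of them, and two hydroxyl groups, O1 with its hydrogen H1 being one of them: `CC(C)[CH:7]=[O:6].C[C:9](O)([OH:1])[CH3:8]>>C[C:9](O)=[O:1].CC(C)[CH:7]([OH:6])[CH3:8]`. In this step a carbon-carbon bond forms, a hydrogen-oxygen bond forms, a carbon-carbon bond breaks, a hydrogen-oxygen bond breaks, a carbon-oxygen single bond becomes a double bond and a carbon-oxygen double bond becomes a single bond; the steps of its class, steps that start from two molecules, taken from a public data set and computed anew, all share this pattern of bonds between the same elements. Of a structure only the changing bonds, and which of them have an atom in common, decide on membership; 10 non-hydrogen atoms is the largest member's size.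

The aldehyde is isobutyraldehyde, `CC(C)[CH:7]=[O:6]`, and its partner, `C[C:9]([CH3:8])(O)[OH:1]`, is the geminal diol of acetone. Next to C7 stands the branching carbon of the isopropyl group, which carries two methyl groups and a hydrogen of its own. C9-C8 breaks and C8-C7 forms, and with these two changes the methyl carbon C8 passes from the diol carbon to the carbonyl carbon. O1-H1 breaks and H1-O6 forms: the hydroxyl hydrogen H1 passes from O1 to the carbonyl oxygen. C9-O1 rises to a double bond, and C7-O6 drops to a single bond. At the saddle point the reacting atoms form a ring of six atoms, in the order C7, O6, H1, O1, C9, C8. The products are acetic acid, `C[C:9](=[O:1])O`, whose C9 now bears the carbonyl oxygen O1, and the secondary alcohol `CC(C)[CH:7]([CH3:8])[OH:6]`, whose C7 now bears the methyl group C8 and the hydroxyl group of O6 and the former H1. With four different groups on it, C7 is a stereocentre in the alcohol, and the drawing assigns it no configuration.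

The geometries come from B3LYP-D3(BJ)/def2-SVP; the barriers, electronic energies in the gas phase, count from the separated molecules. The barrier of this step: 57.7 kcal/mol at B3LYP-D3(BJ)/def2-SVP; 68.2 kcal/mol at ωB97M-V/def2-TZVP; the move, +10.5 kcal/mol. The 119 steps of its class computed alike show +9.9 kcal/mol in the median for that change, eight of ten between +7.4 kcal/mol and +12.7 kcal/mol: this step lies inside that span. What carries over to a next step computed alike is the barrier at B3LYP-D3(BJ)/def2-SVP plus the class's median, with an allowance of 2.8 kcal/mol, as an estimate of the barrier at ωB97M-V/def2-TZVP: of the steps counted, eight of ten or more bear that out. Left as it stands, this step's 57.7 kcal/mol at B3LYP-D3(BJ)/def2-SVP lies 10.5 kcal/mol from its barrier at ωB97M-V/def2-TZVP; with the median added the sum reads 67.6 kcal/mol and misses by 0.6 kcal/mol: within the allowance. This step belongs to the 119 steps counted.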